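Let us put the step on the board: `Clc1ccc([C@@H:8]2[CH2:7][CH:2]=[N:5]2)cc1>>Clc1ccc(/[CH:8]=[N:5]/[CH:2]=[CH2:7])cc1`. On the left we read a four-membered ring of C8, C7, C2 and N5. C8 carries a hydrogen and a para-chlorophenyl group, and it is bonded to both C7 and N5. C7 is a methylene group between C8 and C2. C2 carries one hydrogen and a double bond to N5. On the right the ring is gone: C8 and N5 share a double bond, N5 is singly bonded to C2, and C2 shares a double bond with C7, now a methylene end.

The step drawn here, read from left to right, is a four-electron ring opening of a 1-azetine.

What has to change? C7-C8 breaks. C2-N5 drops to a single bond, C7-C2 rises to a double bond, and N5-C8 rises to a double bond. That leaves us with open questions. How long is the breaking bond at the transition state? How far has each of the four bonds travelled there? Does either end of the breaking bond take up charge? And how high is the climb?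

We start with the breaking bond. The calculation has C7-C8 measuring 1.57 Å at the reactant end of the path and C7-C8 measuring 2.09 Å at the transition state.

To follow the bonds we need our measures: the charges are IAO charges and the bond orders are of Wiberg's kind, in the IAO basis, at B3LYP-D3(BJ)/def2-SVP. The saddle point shows a C7-C8 bond order of 0.57 at the transition state, and C7-C8 has covered 44% of the way to its product bond order. For the remaining three bonds, the optimised structure shows a C7-C2 bond order of 1.31, an N5-C8 bond order of 1.25 and a C2-N5 bond order of 1.63.

Now the two ends of the breaking bond. The calculation places -0.29 e on C7 at the reactant end of the path and -0.35 e on C7 at the transition state. At the other end we find 0.01 e on C8 at the reactant end of the path and 0.03 e on C8 at the transition state.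

Where between the two ends of the path does this structure lie? The saddle point is central, and the path has a single stage.

We can turn to the energy now, and we fix our convention: unless something else is named, an energy here is an electronic energy at ωB97M-V/def2-TZVP on geometries from B3LYP-D3(BJ)/def2-SVP in the gas phase, and a barrier is counted from the minimum at the reactant end of the path. How high is the climb? The step has a barrier of 29.8 kcal/mol in electronic energy above the minimum at the reactant end of the path at ωB97M-V/def2-TZVP//B3LYP-D3(BJ)/def2-SVP in the gas phase. And where does the step end? The path closes with a reaction energy in electronic energy between the minima at the two ends of the path at ωB97M-V/def2-TZVP//B3LYP-D3(BJ)/def2-SVP in the gas phase that comes to -7.7 kcal/mol.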